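`C[C:3](C)=[N+:4]([O-:9])[CH:8]=O`

Two methyl groups sit on C3, which is double-bonded to N4, and N4 also carries the oxygen O9 and the formyl group through its carbon C8, as the reaction `C[C:3](C)=[N+:4]([O-:9])[CH:8]=O>>C[C:3](C)=[N:4][O:9][CH:8]=O` draws it. In this step a carbon-oxygen bond forms and a carbon-nitrogen bond breaks; the steps of its class, steps that start from one molecule, taken from a public data set and computed anew, all share this pattern of bonds between the same elements. Of a structure only the changing bonds, and which of them have an atom in common, decide on membership; 10 non-hydrogen atoms is the largest member's size.

The reactant `C[C:3](C)=[N+:4]([O-:9])[CH:8]=O` is a nitrone that bears the formyl group on its nitrogen. N4 has three neighbours, C3, O9 and C8, and carries a formal positive charge. O9 carries a formal negative charge, and its one bond goes to N4. C8 carries one hydrogen and a doubly bonded oxygen, and its remaining bond goes to N4. The whole molecule is open-chain as drawn. In this step C8-N4 breaks and C8-O9 forms. C8 and O9 are both attached to N4 in the reactant, so the formyl group passes between two neighbouring atoms, from the nitrogen to the oxygen. The product `C[C:3](C)=[N:4][O:9][CH:8]=O` is the formate ester of acetone oxime. Its new link is the bond from O9 to C8, which leaves O9 as a neutral oxygen between N4 and the formyl carbon, and N4 as a neutral nitrogen with two neighbours.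

Gas phase, electronic energies, barriers from the minimum at the reactant end of the path; the geometries come from B3LYP-D3(BJ)/def2-SVP. From B3LYP-D3(BJ)/def2-SVP to ωB97M-V/def2-TZVP this step's barrier goes from 20.5 kcal/mol to 18.3 kcal/mol: by -2.2 kcal/mol. Its class, 145 steps computed alike, has a median of +0.6 kcal/mol for that change, with eight of ten from -2.4 kcal/mol to +2.8 kcal/mol: this step lies inside that span. A median move of +0.6 kcal/mol is less than the scatter around it: the allowance counts for more than the median; for a next step computed alike expect the barrier at ωB97M-V/def2-TZVP within 3.0 kcal/mol of its barrier at B3LYP-D3(BJ)/def2-SVP plus the class's median: eight of ten or more of the counted steps lay inside. With nothing added this step's barriers at B3LYP-D3(BJ)/def2-SVP and at ωB97M-V/def2-TZVP lie 2.2 kcal/mol apart; adding the median gives 21.1 kcal/mol and leaves 2.8 kcal/mol: within the allowance; here the barrier at B3LYP-D3(BJ)/def2-SVP taken as it is lies nearer than the sum. This step is one of the 145 steps counted.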